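`C[SiH:8](C)[CH2:2][CH:5]=[O:4]>>C[SiH:8](C)[O:4][CH:5]=[CH2:2]`

`CC(C)O[C:5](=[O:4])[CH2:2][SiH:8](C)C>>CC(C)O[C:5]([O:4][SiH:8](C)C)=[CH2:2]`

The two reactions drawn here belong to one class: read from left to right, each is a 1,3-shift of a silyl group from carbon to oxygen.

Both reactions share one working core: a dimethylsilyl group, with silicon Si8 carrying two methyl groups and a hydrogen, is bonded to the methylene carbon C2, and C2 is bonded to the carbonyl carbon C5, which holds the oxygen O4. In the hydrogen member this starting molecule is an aldehyde; in the isopropoxy member it is an isopropyl ester. In both, the bond Si8-O4 forms and the bond Si8-C2 breaks. C2-C5 rises to a double bond, and C5-O4 drops to a single bond. The one group that differs sits on C5: a hydrogen atom in the hydrogen member, and an isopropoxy group, attached through its own oxygen, in the isopropoxy member. C5 is the middle atom of the chain C2, C5, O4, so the varied group stands directly on a reacting atom and next to both atoms that exchange a bond with Si8. The drawn bond from C5 to this group stays in place. The hydrogen member gives a silyl enol ether. The isopropoxy member gives a silyl ketene acetal, in which C5 carries two oxygens. Each product ends in a methylene group at C2.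

Electronic energy and the level B3LYP-D3(BJ)/def2-SVP apply to every barrier here; gaps of 1.0 kcal/mol or less are left uncalled; either member's barrier starts from the reactant at its lowest located minimum; the geometries come from the gas phase for both media.

In the gas phase the barrier is 35.0 kcal/mol for the hydrogen member and 37.8 kcal/mol for the isopropoxy member: the hydrogen member has the lower barrier, by 2.8 kcal/mol.

In a conductor-like polarizable continuum model of toluene one finds a barrier of 35.5 kcal/mol for the hydrogen member and of 38.4 kcal/mol for the isopropoxy member: the two lie 2.9 kcal/mol apart, and the hydrogen member has the lower barrier.

Between the gas phase and the conductor-like model of toluene the two barriers move by +0.5 kcal/mol (the hydrogen member) and +0.6 kcal/mol (the isopropoxy member); the gap, the isopropoxy member's barrier less the hydrogen member's, goes from +2.8 kcal/mol to +2.9 kcal/mol: a move of 0.1 kcal/mol.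

Among 150 counted pairs that 150 reactions of the class form, by size, the median move is 0.4 kcal/mol for a barrier and 0.3 kcal/mol for a gap, and eight gaps of ten move by 0.6 kcal/mol or less; taken over the 98 pairs whose gap is called in the gas phase: the same order in the conductor-like model of toluene in 92, the other order in none, too close to call in 6; the class's count takes in this pair too.

If a further pair of this class is in question, take the gap in the gas phase as the estimate of the gap in the conductor-like model of toluene, usually to within 0.6 kcal/mol; the barriers themselves move somewhat further: 0.4 kcal/mol in the median against 0.3 kcal/mol, less than twice as far; the 0.6 kcal/mol comes from the spread of the gaps' moves and says nothing of the error of the continuum model.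

For this pair the gap's move is 0.1 kcal/mol: within the 0.6 kcal/mol that covers eight cases of ten; and the order stands: the lower barrier is the hydrogen member's in the gas phase and in the conductor-like model of toluene.

How often such an estimate holds was counted on some computed cases of the class; for further cases it may hold less often.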